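Reading `C[C@@H:9]1[CH:3]=[C:4](c2ncco2)[CH2:2][C:6](=O)[O:7]1>>C/[CH:9]=[CH:3]\[C:4](c1ncco1)=[CH2:2].O=[C:6]=[O:7]` from the left, the groups at the reacting atoms can be picked off the drawing: C9 carries a methyl group and one hydrogen, C3 carries one hydrogen, C4 carries an oxazole ring, C2 is a methylene group, and C6 is the carbonyl carbon of the ester. As drawn, from left to right, this step is a retro-hetero-Diels-Alder loss of carbon dioxide from a 3,6-dihydro-2-pyranone to a diene.

The starting molecule is a six-membered ring with one oxygen in it, and that ring is a cyclic ester. C9 is a stereocentre, bonded to the ring oxygen O7 and to C3. C3 is joined to C4 by the one carbon-carbon double bond of the ring. C4 is joined to C2, C2 to the carbonyl carbon C6, and C6 back to O7, which closes the ring. The oxazole ring is five-membered, with one oxygen and one nitrogen, and it is attached to C4 through the carbon that lies between those two heteroatoms.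

What has to happen can be read from the two sides of the arrow. Two bonds break: C2-C6, which ties the methylene carbon to the carbonyl carbon, and C9-O7, which ties the methyl-bearing carbon to the ring oxygen. That opens the ring in two places and releases a fragment made of C6, O7 and the carbonyl oxygen, which leaves as carbon dioxide, `O=[C:6]=[O:7]`. In that fragment O7-C6 rises to a double bond. The four carbons C2, C4, C3 and C9 stay in one chain and make up the diene `[CH2:2]=[C:4](/[CH:3]=[CH:9]\C)c1ncco1`. C2-C4 rises to a double bond, C3-C9 rises to a double bond, and C4-C3 drops to a single bond. C2 ends up as a terminal methylene group, C4 keeps the oxazole ring on an inner carbon of the diene, and C9 keeps its methyl group at the other end of the chain. In the product C9 is a double-bond carbon, and its stereocentre is gone. Each of these carbons keeps the hydrogens it started with. What the drawing leaves open is where along the path between these structures the saddle point stands.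

Energies are electronic, at B3LYP-D3(BJ)/def2-SVP in the gas phase, counted from the minimum at the reactant end of the path; how far a bond has come means the share made of its change in Wiberg bond order between the path's two ends. The step has a barrier of 41.5 kcal/mol and a reaction energy of +2.0 kcal/mol. At the saddle point C2-C6 measures 1.74 Å (bond order 0.65) and C9-O7 measures 2.28 Å (bond order 0.22). 54%: so far, on the mean, the two breaking bonds have come at the saddle point; over 409 steps of the class, computed alike, the median is 53%, and the middle eight tenths run from 50% to 56%: this step lies inside that span. Up to a reaction energy of -0.4 kcal/mol, their median, these steps make up the half with the lower reaction energies, with saddle points at a median of 53%; the other half at 54%: within a point of each other: in this class the two halves do not part; this step is of the half with the higher reaction energies. Three classes computed alike, in the order of their median reaction energies, each with that median and with the median of how far the bonds have come at its saddle points: a 1,3-dipolar cycloaddition of a nitrile imine to an alkene, 273 steps: -56.0 kcal/mol, 23%; a cycloreversion of a primary ozonide to a carbonyl oxide and a carbonyl compound, 32 steps: -10.1 kcal/mol, 54%; this step's class, 409 steps: -0.4 kcal/mol, 53%. In 0 of every 100 steps of this step's class the bond that stands in C2-C6's place is further along at the saddle point than the one in C9-O7's, in 100 the other way round; in 0 the two are level or no call can be made; in this step C9-O7 is the further along. In this step's class the bonds have come within 3 points of the class's median in eight of ten or more of the steps: so much to allow for on a next step of the class. This step's barrier is better taken from ωB97M-V/def2-TZVP, which on the same geometries gives 49.0 kcal/mol.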